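The structures of the step, `C[C:5]1=[C:8](C=O)[C@H:9]2[C:7](=O)[O:4][C@@H:6]1[C:1](C(F)(F)F)=[CH:3]2>>O=[C:7]=[O:4].C[c:5]1[cH:6][c:1](C(F)(F)F)[cH:3][cH:9][c:8]1C=O`, put a formyl group on C8 and a methyl group on C5, the neighbours of the reacting atoms C9 and C6, and a trifluoromethyl group on C1, which is bonded to C6. As drawn, from left to right, this step is a retro-Diels-Alder loss of carbon dioxide from the bicyclic adduct of a 2-pyrone and an alkyne. The reactant `C[C:5]1=[C:8](C=O)[C@@H:9]2[CH:3]=[C:1](C(F)(F)F)[C@H:6]1[O:4][C:7]2=O` has a carbocyclic ring of six atoms, running C5, C8, C9, C3, C1, C6, with C8-C5 and C3-C1 drawn double. A bridge of two atoms spans C9 and C6: C7 is a carbonyl carbon bound to C9 and to O4, and O4 is bound to C6. Each of C9, C3 and C6 carries one hydrogen. The product side holds two molecules. One is carbon dioxide, `O=[C:7]=[O:4]`, made up of C7, O4 and the carbonyl oxygen of C7. The other is `C[c:5]1[cH:6][c:1](C(F)(F)F)[cH:3][cH:9][c:8]1C=O`, a benzene ring built from the six carbons of the carbocycle, with the methyl group ortho and the trifluoromethyl group para to the formyl group. Two bonds break, C9-C7 and C6-O4. No bond forms between atoms that are unbound in the reactant. O4-C7 rises to a double bond. In the ring, C9-C3, C9-C8, C1-C6 and C6-C5, all drawn single in the reactant, gain double-bond character, and C8-C5 and C3-C1 become bonds of the benzene ring. One set of geometries, optimised at B3LYP-D3(BJ)/def2-SVP, serves both levels; a reaction energy is the difference between the separate, relaxed molecules of the two sides; the comparison is of electronic energies in the gas phase. This step's reaction energy is -45.4 kcal/mol at B3LYP-D3(BJ)/def2-SVP and -42.9 kcal/mol at ωB97M-V/def2-TZVP, a shift of +2.5 kcal/mol. Within the class, over 367 counted steps, shifts run from +3.0 kcal/mol to +4.4 kcal/mol in eight cases of ten, with a median of +3.6 kcal/mol; this step is among those counted and lies under that span. For a further step in this class, its reaction energy at B3LYP-D3(BJ)/def2-SVP plus 3.6 kcal/mol stands for the one at ωB97M-V/def2-TZVP; 0.8 kcal/mol is the margin, as far as that span reaches from the median; such a margin covers the move from one level to the other and says nothing of the error left at the second. This step by the rule: -45.4 kcal/mol plus 3.6 kcal/mol comes to -41.8 kcal/mol, where ωB97M-V/def2-TZVP gives -42.9 kcal/mol; the two values lie 1.1 kcal/mol apart, outside the margin.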